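Let us start with what the forecaster could see, and what not. It could see two drawn molecules, the list of bonds that change, and the question asked. It saw no energy, no length and no bond order from the calculation. You are in the same position for the next few minutes, so look at the drawing with me: `N#CC[CH:1]=[CH2:5].C[C:4](=[O:2])[O:7][OH:8]>>N#CC[C@@H:1]1[CH2:5][O:8]1.C[C:4]([OH:2])=[O:7]`.

What must happen? O8 ends up in a three-membered ring with the two carbons of the double bond, so C1-O8 forms and C5-O8 forms. The peroxide link O8-O7 breaks. The hydrogen leaves its oxygen, so O8-H8 breaks, and H8-O2 forms on the oxygen that was drawn as the carbonyl oxygen. For the names, partner A is `[CH2:5]=[CH:1]CC#N`, which bears C1 and C5, and partner B is `C[C:4](=[O:2])[O:7][OH:8]`, which bears O2, C4, O7, O8 and H8.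

Now the reasoning from the structures alone. The forecaster pictured the oxygen handed over to both carbons while the peroxide link stretches and the hydrogen moves across. The forecaster reasoned that the cyano group pulls electron density away from the double bond even through the methylene group between them. It reasoned that the alkene should therefore be a poorer nucleophile toward the incoming oxygen. The barrier was expected to lie in the upper part of the range that the forecaster thought usual for such oxygen transfers to plain alkenes. What about the geometry? The forecaster thought that positive charge would be carried better at the inner carbon C1 than at the terminal C5, so that the C1-O8 distance should be the longer of the two carbon-oxygen distances. The forecaster argued that the hydrogen transfer would lag the oxygen transfer, so that H8 should still sit close to O8 with only a slight stretch. With the new carbon-oxygen bonds expected to be long and the peroxide link expected to be only partly stretched, the forecaster judged that the saddle point would look like the starting molecules.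

Time to look at the optimised saddle point. Where does the oxygen stand above the inner carbon? The geometry has C1-O8 at 1.98 Å at the transition state, and the forecast of 2.10 Å for C1-O8 came out 0.12 Å too long, which counts as a hit. For the two carbon-oxygen contacts side by side, C1-O8 at the transition state, 1.98 Å, is shorter than C5-O8, 2.07 Å. So the forecast that C1-O8 would be the longer of the two does not hold.

And the hydrogen? At the start the calculation has O8-H8 at 0.99 Å at the reactant end of the path, and at the saddle point O8-H8 at 1.03 Å at the transition state. The forecast of 1.05 Å for O8-H8 came out 0.02 Å too long, which counts as a hit. On its way to the other oxygen, H8-O2 at the transition state, 1.54 Å, is longer than O8-H8, 1.03 Å. The peroxide link is found as O8-O7 at 1.43 Å at the reactant end of the path and as O8-O7 at 1.86 Å at the transition state.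

Lengths tell you where the atoms are; how far have the bonds themselves changed? One convention is needed: by bond order is meant the Wiberg bond order in the IAO basis, by charge the IAO charge, at B3LYP-D3(BJ)/def2-SVP. For the peroxide link, O8-O7 has made 49% of its change in bond order at the transition state. For the inner carbon-oxygen bond, C1-O8 has made 38% of its change in bond order, and for the bond that lets the hydrogen go, O8-H8 has made 17% of its change in bond order. Over the whole set, the several forming and breaking bonds have made 32% of their change in bond order on average. On the look of the saddle point, then, the blind forecast that the transition state would be early holds: this is an early transition state.

Which of the two molecules pays for reaching this shape? Here energies come in, and energies are given in electronic energy at ωB97M-V/def2-TZVP//B3LYP-D3(BJ)/def2-SVP in the gas phase, unless something else is named, and a barrier is counted from the separated molecules. In the split of the barrier into its parts, the electronic distortion energy of partner A at B3LYP-D3(BJ)/def2-SVP in the gas phase, 2.5 kcal/mol, is smaller than that of partner B, 29.6 kcal/mol. Against this cost stands an electronic interaction energy of -16.4 kcal/mol between the two distorted partners at the transition state at B3LYP-D3(BJ)/def2-SVP in the gas phase.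

How high is the barrier itself? The geometry level alone yields a 15.6 kcal/mol barrier in electronic energy above the separated molecules at B3LYP-D3(BJ)/def2-SVP in the gas phase. A second functional on the same geometry returns a 28.7 kcal/mol barrier in electronic energy above the separated molecules at M06-2X/6-311+G(d,p)//B3LYP-D3(BJ)/def2-SVP in the gas phase. The reference value of this lecture is a 26.9 kcal/mol barrier in electronic energy above the separated molecules at ωB97M-V/def2-TZVP//B3LYP-D3(BJ)/def2-SVP in the gas phase. Set beside that number, the blind forecast of 18.0 kcal/mol for the barrier in electronic energy above the separated molecules at ωB97M-V/def2-TZVP//B3LYP-D3(BJ)/def2-SVP in the gas phase came out 8.9 kcal/mol too low.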